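`C[C:3](C)=[NH:1].CC(C)[CH:5]([OH:6])[CH3:2]`

Two methyl groups sit on C3 of the imine `C[C:3](C)=[NH:1]`, and N1, joined to C3 by the double bond, carries one hydrogen. In the alcohol `CC(C)[CH:5]([OH:6])[CH3:2]`, C5 bears an isopropyl group, the methyl carbon C2, one hydrogen and the hydroxyl oxygen O6, and O6 carries H6. The step leads from these two molecules to `CC(C)[CH:5]=[O:6]` and `C[C:3](C)([NH2:1])[CH3:2]`. The steps of its class are taken from two public data sets and computed anew: those in which the same pattern of bonds between the same elements forms, breaks and changes in order.

The alcohol hands over two atoms, and the imine receives both: a methyl carbon at one end of its double bond, a hydrogen at the other. C2-C5 breaks and C3-C2 forms, which places C2 on the imine carbon. C2 keeps its three hydrogens throughout, so the group that changes partner is a whole methyl group. H6-O6 breaks and N1-H6 forms, which places the hydroxyl hydrogen on the imine nitrogen. In the same step C5-O6 rises to a double bond and C3-N1 drops to a single bond. At the saddle point the reacting atoms form a ring of six atoms: C3, C2, C5, O6, H6 and N1. The isopropyl group and the hydrogen on C5, the two methyl groups on C3 and the hydrogen already on N1 stay attached where they are drawn, and no bond to them changes. What is new in the products is an aldehyde carbon C5, bearing the isopropyl group and one hydrogen and doubly bonded to O6, and a quaternary carbon C3, bearing three methyl groups and an amino nitrogen N1 with two hydrogens.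

The geometries come from B3LYP-D3(BJ)/def2-SVP; the barriers, electronic energies in the gas phase, count from the separated molecules. -8.6 kcal/mol: by so much this step's barrier moves from B3LYP/def2-SVP, 61.8 kcal/mol, to B3LYP-D3(BJ)/def2-SVP, 53.2 kcal/mol. The 130 steps of its class computed alike show -6.7 kcal/mol in the median for that change, eight of ten between -8.1 kcal/mol and -5.5 kcal/mol: this step lies under the lower end of that span. For a next step of this class computed alike: add the class's median to the barrier at B3LYP/def2-SVP and allow for 1.4 kcal/mol: in eight of ten or more of these steps the sum lay that near the barrier at B3LYP-D3(BJ)/def2-SVP. On this step itself 61.8 kcal/mol with the median added gives 55.1 kcal/mol, 1.9 kcal/mol from the 53.2 kcal/mol at B3LYP-D3(BJ)/def2-SVP: outside that allowance; with nothing added the two barriers lie 8.6 kcal/mol apart; this step is one of the 130 steps counted.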